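Take the structures first: `c12c(Cl)cc(cc2CN(CO1)CC[N:3]1COc2c(cc(cc2Cl)Cl)C1)Cl.[CH3:6][Br:5]>>Clc1cc(Cl)c2c(c1)CN(CC[N@+:3]1([CH3:6])COc3c(Cl)cc(Cl)cc3C1)CO2.[Br-:5]`. N3 is a ring nitrogen bearing three carbon groups: the two-carbon link to a second, identical ring system, a methylene that also bears the ring oxygen, and a methylene attached to the dichlorinated benzene ring. C6 carries three hydrogens and Br5. In the same step N3-C6 forms and C6-Br5 breaks. In the product N3 bears four carbons and a positive formal charge, the nitrogen at the other end of the link is unchanged, and Br5 stands apart as bromide. In kind, the step is an SN2 attack on an alkyl halide by a tertiary amine.

How high is the saddle point of this step, and what does a quoted barrier refer to? Which kind of energy is meant, and from which zero is it counted? For what comes, barriers count from the separated molecules, in gas-phase electronic energy, unless said otherwise. The origin of both geometries and energies is a neural network potential named OrbMol v2. On this convention the calculation assigns the step a 29.5 kcal/mol barrier in electronic energy above the separated molecules. The barrier belongs to one starting conformer.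

The next kind of energy available is free energy. The treatment of low modes after Grimme places the entropy of each vibration between that of a harmonic oscillator and that of a free rotor, nearer the rotor the softer the vibration, while zero-point energy and enthalpy stay harmonic. In free energy (1 atm, 298 K, low modes treated after Grimme), the barrier counted from the separate molecules stands 12.8 kcal/mol higher than in electronic energy. The saddle point then carries a 42.3 kcal/mol barrier in free energy above the separated molecules.

What happens when the zero moves? Two partners offer two zeros for one and the same saddle point. From the complex of both partners the electronic barrier is 1.9 kcal/mol higher than from the separate molecules. The computed figure on this second zero is a 31.4 kcal/mol barrier in electronic energy above the complex of both partners. Its free-energy counterpart is a 34.3 kcal/mol barrier in free energy above the complex of both partners. The potential aims to copy ωB97M-V with def2-TZVPD.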